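`C[CH2:7][OH:6].FC(F)(F)[C:4](C1OCCO1)=[O:2]`

What happens to the barrier for moving two hydrogens from ethanol onto a trifluoromethyl ketone when the group on C4 is 1,3-dioxolan-2-yl in one case and 2-chlorophenyl in the other?

Let us begin with the drawing of the first member: `C[CH2:7][OH:6].FC(F)(F)[C:4](C1OCCO1)=[O:2]>>C[CH:7]=[O:6].FC(F)(F)[C@H:4](C1OCCO1)[OH:2]`. C4 is the carbonyl carbon, double-bonded to O2, and it carries the trifluoromethyl group and the group that varies. In the first member that group is a saturated ring, with two oxygens on the carbon attached to C4. The second member's ketone is `[O:2]=[C:4](c1ccccc1Cl)C(F)(F)F`, where a benzene ring stands on C4 and chlorine sits on the ring carbon next to the point of attachment. In both, H7-C7 breaks and H7-C4 forms, while O6-H6 breaks and H6-O2 forms. C7-O6 rises to a double bond and C4-O2 drops to a single bond. The change therefore sits directly on C4, an atom that receives a new bond.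

The forecaster reasoned that the saturated ring carbon would offer the carbonyl no conjugation. It expected the two ring oxygens to pull density away inductively, and it expected nothing to be lost as C4 turned tetrahedral. The forecaster thought the 2-chlorophenyl ring would give up its remaining conjugation at that point and would stand in the way of the ethanol. The forecaster concluded that the 1,3-dioxolan-2-yl member would have the lower barrier. The forecaster guessed a size for the gap as well.

Energies are given in electronic energy at ωB97M-V/def2-TZVP//B3LYP-D3(BJ)/def2-SVP in the gas phase and a barrier is counted from the separated molecules, unless something else is named. On the ordering of the two members, the blind forecast that the 1,3-dioxolan-2-yl member would have the lower barrier holds: the barrier in electronic energy above the separated molecules at ωB97M-V/def2-TZVP//B3LYP-D3(BJ)/def2-SVP in the gas phase for the 2-chlorophenyl member, 22.3 kcal/mol, is higher than that for the 1,3-dioxolan-2-yl member, 20.1 kcal/mol. The blind forecast of 3.0 kcal/mol for the gap by which the 1,3-dioxolan-2-yl member would lie below the other, both barriers taken in electronic energy above the separated molecules at ωB97M-V/def2-TZVP//B3LYP-D3(BJ)/def2-SVP in the gas phase, came out 0.8 kcal/mol too large, which counts as a hit. In the calculation, the barrier in electronic energy above the separated molecules at ωB97M-V/def2-TZVP//B3LYP-D3(BJ)/def2-SVP in the gas phase of the 2-chlorophenyl member lies 2.2 kcal/mol above that of the 1,3-dioxolan-2-yl member.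

Now look at each transition state, beginning at C4, where the group stands. By bond order is meant the Wiberg bond order in the IAO basis, at B3LYP-D3(BJ)/def2-SVP. For H7, passing from C7 to C4, H7-C7 and H7-C4 are about equally far along at the transition state of the 1,3-dioxolan-2-yl member, and H7-C7 and H7-C4 are about equally far along at the transition state of the 2-chlorophenyl member. Then comes H6, passing from O6 to O2: at the transition state of the 1,3-dioxolan-2-yl member, H6-O2 and O6-H6 are about equally far along, and O6-H6 and H6-O2 are about equally far along at the transition state of the 2-chlorophenyl member. Across the pair, the two members are about the same in the H7-C4 distance, the H6-O2 distance, the H7-C7 distance, the O6-H6 distance, the mean share of their change in bond order that the four forming and breaking bonds have made and the synchronicity, all at the transition state. As for the place on the path, the transition state is central in both members.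

At the end of the step, the reaction energy in electronic energy between the separate, relaxed molecules of the two sides at ωB97M-V/def2-TZVP//B3LYP-D3(BJ)/def2-SVP in the gas phase for the 1,3-dioxolan-2-yl member, -12.3 kcal/mol, is lower than that for the 2-chlorophenyl member, -9.7 kcal/mol. For a second reading of the barriers, the barrier in electronic energy above the separated molecules at B3LYP-D3(BJ)/def2-SVP in the gas phase for the 1,3-dioxolan-2-yl member, 10.0 kcal/mol, is lower than that for the 2-chlorophenyl member, 12.6 kcal/mol.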